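Question: for the step `COC(=O)OC(C)(C)[C:2]#[CH:9].C1CO[BH:1]O1>>COC(=O)OC(C)(C)/[CH:2]=[CH:9]/[B:1]1OCCO1`, which bonds change, how far has each come at the transition state, how high is the barrier, and where does the step end?

C2 is the inner carbon of the triple bond and carries a carbon with two methyl groups and the oxygen of a methyl carbonate group. C9 is the outer carbon of the triple bond and bears its own hydrogen and nothing else. B1 stands between two ring oxygens and carries H1. Partner A is `[CH:9]#[C:2]C(C)(C)OC(=O)OC`, which bears C2 and C9, and partner B is `[BH:1]1OCCO1`, which bears B1 and H1. As drawn, from left to right, this step is a hydroboration of an alkyne by a free monomeric borane, boron and hydrogen adding to one side over four centres.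

Two bonds form, C9-B1 and C2-H1, and one breaks, B1-H1. C9-C2 is drawn triple on the left and double on the right. Which of the two new bonds has come further at the transition state? Which partner gives electrons, and what does it cost to bend each partner into shape?

The optimised transition state has a single imaginary frequency of 625i cm-1 and lengths of 1.77 Å for C9-B1 and 1.70 Å for C2-H1 and 1.27 Å for B1-H1 at the transition state. The ends of the path have B1-H1 at 1.20 Å at the reactant end of the path, then C9-B1 at 1.55 Å at the product end of the path and C2-H1 at 1.10 Å. What moves in the imaginary mode? Of the stretching of the three forming and breaking bonds in the imaginary mode, C2-H1 makes up 80%.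

To compare the bonds, note that the bond orders are of Wiberg's kind, in the IAO basis and the charges are IAO charges, at B3LYP-D3(BJ)/def2-SVP. C9-B1 is further along than C2-H1 at the transition state, because the bond order of C2-H1 at the transition state, 0.16, is smaller than that of C9-B1, 0.53. Where on the path does this point lie? On average the three forming and breaking bonds stand at 33% of their change in bond order at the transition state, and the transition state is early. As for its course, the path runs in one stage.

On the electrons, partner A has given up 0.22 e of charge at the transition state, and partner B has taken up 0.22 e of charge at the transition state. For the frontier orbitals, the gap from the HOMO of partner A to the LUMO of partner B at B3LYP-D3(BJ)/def2-SVP, 8.2 eV, and the gap from the HOMO of partner B to the LUMO of partner A at B3LYP-D3(BJ)/def2-SVP, 8.3 eV, are about the same.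

Now the energies: unless something else is named, barriers are counted from the separated molecules and given in electronic energy, in the gas phase, at ωB97M-V/def2-TZVP//B3LYP-D3(BJ)/def2-SVP. The step has a barrier that comes to 31.4 kcal/mol in electronic energy above the separated molecules at ωB97M-V/def2-TZVP//B3LYP-D3(BJ)/def2-SVP in the gas phase. The cost of bending is split between the partners: the electronic distortion energy of partner A at B3LYP-D3(BJ)/def2-SVP in the gas phase, 8.5 kcal/mol, is smaller than that of partner B, 27.8 kcal/mol. Once bent, the partners meet with an electronic interaction energy of -7.0 kcal/mol between the two distorted partners at the transition state at B3LYP-D3(BJ)/def2-SVP in the gas phase. The step ends with a reaction energy of -51.8 kcal/mol in electronic energy between the separate, relaxed molecules of the two sides at ωB97M-V/def2-TZVP//B3LYP-D3(BJ)/def2-SVP in the gas phase.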